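We begin with two aromatic units held together by one single bond. On the left of the board is a benzene ring with two chlorine atoms; on the right is a fused pair, a five-membered ring and a six-membered ring that share one edge, with a nitrogen at one end of that edge and a carbon at the other. Here is the whole molecule: `Clc1cc[c:3]([Cl:2])[c:6](-[c:8]2[c:4]([NH:9]C3CCCCC3)n3ccccc3[n:5]2)[cH:1]1`.

The motion is a turn about the bond between two aromatic rings, through the plane.

We call the bond C6-C8 our axis: C6 belongs to the benzene ring, and C8 belongs to the five-membered ring, where its neighbours are C4 and N5. Attached through N9 is a saturated cyclohexyl ring, a passenger riding along with the fused pair. The second chlorine sits on the benzene ring one carbon beyond C1, away from the axis, and the six-membered ring of the fused pair carries only hydrogens.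

The neural network potential OrbMol v2 gave energies and geometries alike.

Now we walk round the axis and name what flanks it. Next to the axis, C4 bears a nitrogen substituent, N5 is bare, C3 bears a chlorine and C1 bears a hydrogen. As the benzene ring swings through, we pair these atoms off across the axis. In the flat form C3 lines up with N5, and C1 with C4.

The drawing leaves several things open. How far from the plane do the rings sit at either end of the motion, and how far at the top? Does the axis bond itself respond? Does the benzene ring lean away in its angles? Which contacts form at each edge of the passage? What does the passage cost, and do the two ends differ in energy?

We take the turn first. The twist about C6-C8 moves from about 55° through 10° at the top to about 60°. The dihedral angle C3-C6-C8-C4 is 170° at the top. Next we look at the axis and its neighbourhood. C6-C8 moves from 1.47 Å through 1.48 Å at the top to 1.47 Å. The angle C3-C6-C8 is 124° at the outset, 125° at the top and 123° at the finish.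

The potential learned to reproduce ωB97M-V/def2-TZVPD energies and forces.

We turn to the contacts. On the edge where C3 faces N5, the closest contact at the top is Cl2···N5 at 2.92 Å. At the top, where C1 meets C4, H1···N9 is down to 2.23 Å.

Barriers are measured from the first minimum and given as gas-phase electronic energy.

The turn passes through a saddle point 4.7 kcal/mol above the start.

Only one starting conformer was followed.

We compare the two ends last. End minus start is 0.6 kcal/mol, too little to call one the lower.

A second flat form, C3 beside C4, was left out.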